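The bonds to be broken in `Fc1cc(F)cc([C:10]2=[CH:6][C@@H:3]3[CH:1]=[CH:8][C@H:5]2[CH2:2][CH2:7]3)c1>>Fc1cc(F)cc(-[c:10]2[cH:6][cH:3][cH:1][cH:8][cH:5]2)c1.[CH2:2]=[CH2:7]` are C3-C7 and C5-C2, and the drawing shows no new bond between atoms that were previously unconnected. As drawn, from left to right, this step is a retro-Diels-Alder loss of an alkene from a bicyclooctadiene to an arene. The reactant `Fc1cc(F)cc([C:10]2=[CH:6][C@@H:3]3[CH:1]=[CH:8][C@H:5]2[CH2:2][CH2:7]3)c1` has two bridgehead carbons, C3 and C5, each bearing one hydrogen and linked by three bridges. One bridge is C2-C7, two methylene groups joined by a single bond. The second is C6-C10, a double bond between C6, which bears a hydrogen, and C10, which bears a phenyl ring with two fluorine atoms meta to C10. The third is C8-C1, a double bond with one hydrogen on each carbon. C10 and C8 are bonded to bridgehead C5, while C6 and C1 are bonded to bridgehead C3. When C3-C7 and C5-C2 break, the two methylene groups are released as ethene, `[CH2:2]=[CH2:7]`, and C2-C7 rises to a double bond. The six carbons C10, C6, C3, C1, C8 and C5 then make up the new benzene ring of `Fc1cc(F)cc(-[c:10]2[cH:6][cH:3][cH:1][cH:8][cH:5]2)c1`. In this ring, C3-C6, C3-C1, C10-C5 and C5-C8 gain double-bond character, and C3 and C5 each bear a hydrogen and two ring neighbours. Electronic energies in the gas phase, barriers from the reactant at its lowest located minimum; both levels on geometries from B3LYP-D3(BJ)/def2-SVP. The barrier of this step: 30.6 kcal/mol at B3LYP/def2-SVP; 29.3 kcal/mol at B3LYP-D3(BJ)/def2-SVP; the move, -1.3 kcal/mol. In its class, 124 steps computed alike, the same change comes to -1.1 kcal/mol in the median and to between -1.5 kcal/mol and -0.8 kcal/mol in eight of ten: this step lies inside that span. For a next step of this class computed alike, add the class's median to its barrier at B3LYP/def2-SVP and allow 0.4 kcal/mol either way for the barrier at B3LYP-D3(BJ)/def2-SVP: eight of ten or more of the counted steps lay inside. With nothing added this step's barriers at B3LYP/def2-SVP and at B3LYP-D3(BJ)/def2-SVP lie 1.3 kcal/mol apart; with the median added the sum reads 29.5 kcal/mol and misses by 0.2 kcal/mol: within the allowance. This step is itself among the 124 steps counted.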